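The bonds to account for in `c1c(-n2c(-c3c(cccc3F)F)c(n[c:9]2[Cl:8])C)ccc(c1)Cl.c1[c:7]([O-:5])cccc1>>c1c[c:7]([O:5][c:9]2nc(c(-c3c(cccc3F)F)n2-c2ccc(Cl)cc2)C)ccc1.[Cl-:8]` are two: C9-O5 has to form and C9-Cl8 has to break. As drawn, the step is an attack of an anion at a halogen-bearing aromatic carbon.

What stands around these atoms? The substrate is built on a five-membered ring of two nitrogen atoms and three carbon atoms. C9 lies between the two nitrogen atoms and carries Cl8. One of those nitrogen atoms bears a chlorophenyl ring, the ring carbon next to it bears a phenyl ring with two fluorine atoms, and the remaining ring carbon bears a methyl group. In the phenoxide, O5 carries the formal negative charge and is bonded to C7 of a benzene ring with no other substituent.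

The drawings leave several things open. How long are the two bonds at the transition state? How much bonding do they carry there? Which partner gives electrons? How high is the barrier?

Take the breaking bond as the measure. The substrate has C9-Cl8 at 1.70 Å in the path's first minimum. Beside it, the optimised saddle structure has 1.79 Å for C9-O5 and 1.79 Å for C9-Cl8 in the transition state. And the new bond? The product has a C9-O5 separation of 1.35 Å at the path's product end.

How much bonding do the lengths at the saddle point carry? Here GFN2-xTB provided both the charges and the Wiberg bond orders. The calculation places a C9-O5 bond order of 0.50 at the saddle beside a C9-Cl8 bond order of 0.89. What of the bond from O5 to C7, drawn single on both sides? For that bond there is a C7-O5 bond order of 1.20.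

Which way does electron density go between the partners? The phenoxide has given up charge at the saddle point, and the substrate has taken up charge at the saddle point.

Now the energies, where the measure is gas-phase free energy (low modes treated after Grimme, 1 atm and 298 K), from the complex of the two partners, unless said otherwise. A neural network potential named OrbMol v2 gave both energies and geometries.

How high is the climb? The computed step has a 13.5 kcal/mol barrier. And where does the step end? It comes out with a -27.9 kcal/mol reaction energy from start to end of the path, where the products lie together as one complex. The path began from one starting conformer. The potential was trained to match ωB97M-V in def2-TZVPD. A correction fitted to DFT on similar steps lowered the energy of the saddle point by three tenths of a kcal/mol.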